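Start with the groups at the reacting atoms in `N=[C:2]=[N:5][C:9](=O)[OH:4]>>[H]/N=[C:2](/[N:5]=[C:9]=O)[OH:4]`: a hydroxyl group and a carbonyl oxygen sit on C9, an imino end sits on C2, and N5 stands between these two carbons. A carbon-oxygen bond forms, a carbon-oxygen bond breaks, a carbon-nitrogen single bond becomes a double bond and a carbon-nitrogen double bond becomes a single bond: this step and the other members of its class, steps that start from one molecule, taken from a public data set and computed anew, share this pattern of bonds. The class takes in which changing bonds share an atom and leaves out all else in a structure; in size the members go up to 9 non-hydrogen atoms. What is the molecule on the left? It is a carbodiimide with a carboxylic acid group on N5, an open chain of six non-hydrogen atoms, all formally neutral. What does each carbon start with? C2 has two double bonds as drawn, one to the terminal nitrogen and one to N5, and it bears no single bond at all. C9 has single bonds to N5 and O4. Which atom changes partner? O4 does, with its hydrogen on it. The C9-O4 bond breaks, and the O4-C2 bond forms, on the carbon at the other side of N5. What happens between the two carbons? N5-C2 drops to a single bond, and C9-N5 rises to a double bond. At the saddle point, O4, C2, N5 and C9 make up a ring of four atoms. And the molecule on the right? It is an isocyanate: C9 now bears two double bonds, one to N5 and one to its oxygen, and C2 bears the new hydroxyl group beside its double bond to the terminal nitrogen. Both barriers count from the minimum at the reactant end of the path, at B3LYP-D3(BJ)/def2-SVP, with geometries and harmonic frequencies of that level, as an ideal gas at 298.15 K and 1 atm; in this class one molecule passes through the saddle point. Zero-point energy, thermal enthalpy and entropy all change on the way up; the first two changes, and minus the temperature times the third, make the electronic barrier a free energy of activation. In electronic energy the barrier is 39.0 kcal/mol, in free energy 38.7 kcal/mol: this step's correction comes to -0.3 kcal/mol. 66 steps counted for the class: a median correction of -1.5 kcal/mol, four in five between -2.9 kcal/mol and -0.5 kcal/mol; this step's correction lies over that range. An estimate for a further step of the class: its electronic barrier with 1.5 kcal/mol taken off, give or take 1.4 kcal/mol; at least four counted steps in five bear that out. 39.0 kcal/mol less 1.5 kcal/mol leaves 37.5 kcal/mol; computed: 38.7 kcal/mol; the gap, 1.2 kcal/mol, lies inside the margin; the margin is the longer of that range's two sides from the median, so a step beyond the end nearer the median can still lie inside it.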